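`CC[C:5]#[N+:3][CH2-:2].c1ccc([C:8]#[CH:7])nc1>>CC[C:5]1=[N:3][CH2:2][CH:7]=[C:8]1c1ccccn1`

`CC[C:5]#[N+:3][CH2-:2].CC[C:8]#[CH:7]>>CC[C:5]1=[N:3][CH2:2][CH:7]=[C:8]1CC`

The two reactions shown share their class: either one, taken from left to right as drawn, is a 1,3-dipolar cycloaddition of a nitrile ylide to an alkyne.

One change between the two: the group on C8 is a 2-pyridyl ring in the 2-pyridyl member and an ethyl group in the ethyl member. Left-hand side of both members: the nitrile ylide has a methylene end C2 bonded to N3, N3 triple-bonded to C5, and an ethyl group on C5, with a formal minus on C2 and a formal plus on N3. Its partner is a terminal alkyne, with C7 carrying hydrogen and triple-bonded to C8. Right-hand side: one neutral five-membered ring made of C5, N3, C2, C7 and C8. The ring has two bonds that the left-hand side lacks, the new bonds C5-C8 and C2-C7. As drawn, no bond is gone outright. The triple bond between carbon and nitrogen is a double bond on the right, and C8-C7 is triple on the left and double on the right. The changed group sits directly on C8, an atom whose bonds change, on both sides: on the left on an alkyne carbon, on the right on a ring carbon, outside the ring. In the 2-pyridyl member, the atom attached to C8 is a carbon next to the pyridine nitrogen; in the ethyl member, it is a methylene carbon.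

For both members the reaction energy is taken between the separate, relaxed molecules of the two sides, right-hand side less left-hand side; reaction energies are ranked with their signs, the more negative being the lower, and not ranked at 1.0 kcal/mol or less apart; structures are not part of the comparison: reactants and products are those optimised at B3LYP-D3(BJ)/def2-SVP for both levels; what is compared throughout is the electronic reaction energy in the gas phase.

At B3LYP-D3(BJ)/def2-SVP the reaction energy of the 2-pyridyl member is -96.2 kcal/mol and that of the ethyl member -93.3 kcal/mol; the 2-pyridyl member's reaction energy is the lower of the two, by 2.9 kcal/mol.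

At B3LYP-D3(BJ)/def2-TZVP, -89.6 kcal/mol is computed as the reaction energy of the 2-pyridyl member, -87.3 kcal/mol as that of the ethyl member; the two differ by 2.3 kcal/mol, with the 2-pyridyl member the lower.

The difference, the ethyl member's reaction energy less the 2-pyridyl member's, is itself a reaction energy: that of a formal exchange, the ethyl member's reaction run forwards and the 2-pyridyl member's run backwards.

The shifts from B3LYP-D3(BJ)/def2-SVP to B3LYP-D3(BJ)/def2-TZVP are +6.6 kcal/mol (the 2-pyridyl member) and +6.0 kcal/mol (the ethyl member); the difference was +2.9 kcal/mol and becomes +2.3 kcal/mol: a change of 0.6 kcal/mol.

In this class, where 330 pairs of 305 reactions are counted, the median shift of a reaction energy is 5.7 kcal/mol in size, the median change of a difference 0.3 kcal/mol; eight in ten differences change by 0.6 kcal/mol or less; a lower member is named at B3LYP-D3(BJ)/def2-SVP in 193 pairs; at B3LYP-D3(BJ)/def2-TZVP that member stays lower in 174, gives way in none, and the call is too close in 19; the pairs counted for the class include this pair.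

For one more pair from the class, estimate the difference at B3LYP-D3(BJ)/def2-TZVP by the one at B3LYP-D3(BJ)/def2-SVP; eight times out of ten the two lie within 0.6 kcal/mol; in 174 of the 193 ranked pairs the lower member stays the same; for a single reaction energy the median shift is 5.7 kcal/mol: at least twice a difference's 0.3 kcal/mol; the counts compare one setting with the other and give no verdict on either level.

For this pair the rule is off by 0.6 kcal/mol, a miss within the 0.6 kcal/mol that covers eight pairs in ten; at B3LYP-D3(BJ)/def2-SVP as at B3LYP-D3(BJ)/def2-TZVP, the lower reaction energy belongs to the 2-pyridyl member.

How often such an estimate holds was counted on some computed cases of the class; for further cases it may hold less often.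

B3LYP-D3(BJ)/def2-TZVP puts the reaction energies too high: on the same geometries ωB97M-V/def2-TZVP gives -98.9 kcal/mol for the 2-pyridyl member and -96.4 kcal/mol for the ethyl member.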